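How close can someone come to the barrier and the two new bond lengths of this reaction with nothing but the structures to look at?

Start with what the forecaster could see. It had the two structures, the bonds that change, the level, the medium and the question asked. It had no number of the calculation. Everything it offered had to start from the drawing, so let us read that drawing together. With labels on the reacting atoms, the step runs `Clc1ccc([CH:7]=[N+:1]=[N-:9])cc1.c1cc([C:5]#[CH:2])ccn1>>Clc1ccc([C@@H:7]2[N:1]=[N:9][CH:2]=[C:5]2c2ccncc2)cc1`.

As drawn, from left to right, this step is a 1,3-dipolar cycloaddition of a diazo compound to an alkyne.

Partner A is `[N-:9]=[N+:1]=[CH:7]c1ccc(Cl)cc1`, which bears N1, C7 and N9, and partner B is `[CH:2]#[C:5]c1ccncc1`, which bears C2 and C5.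

Take partner A along its chain. C7 carries one hydrogen and a benzene ring with a chlorine in the para position. C7 is joined to N1, and N1 is joined to N9 at the end of the chain. N1 bears the formal positive charge and N9 the formal negative one. In partner B, C5 carries the pyridine ring, at the ring carbon opposite the ring nitrogen. C2 is the terminal carbon with its hydrogen, and a triple bond joins C5 and C2.

Now look across the arrow. C7-C5 forms and N9-C2 forms, and a ring of five atoms closes, running C7, N1, N9, C2, C5. C7-N1 drops to a single bond. C5 and C2 are joined by a double bond in the product, and the chlorophenyl ring and the pyridine ring stand on neighbouring ring carbons, C7 and C5.

From here the forecaster had to reason. The forecaster reasoned that the pairing of C7 with the substituted carbon C5 would be the harder contact to make. It expected C7-C5 to be the longer of the two forming bonds at the saddle point and N9-C2 to be somewhat shorter. The forecaster judged the diazo partner a fairly reactive dipole and the alkyne a moderate one to meet it. The forecaster reasoned that the chlorine and the pyridine ring would roughly cancel in their effects. It expected a barrier below that of a stabilised diazo ester on an unactivated alkyne and above that of strongly polarised partners. The forecaster pictured both contacts still long at the saddle point and both fragments only partly bent, and it reasoned that the transition state would be early.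

Now open the calculation, one question at a time. In the calculation the reacting atoms at the transition state form a ring of five atoms. The carbon-carbon contact is a good place to begin, and here the optimised structure has C7-C5 measuring 2.32 Å at the transition state. The forecast of 2.32 Å for C7-C5 proved exactly right, which counts as a hit.

Across the ring, the nitrogen-carbon contact comes with N9-C2 measuring 2.13 Å. The forecast of 2.22 Å for N9-C2 proved 0.09 Å too long, which counts as a hit.

For scale, set beside these the finished ring, with C7-C5 measuring 1.51 Å at the product end of the path and N9-C2 measuring 1.42 Å.

Lengths alone leave open how far each bond has come. The bond orders are of Wiberg's kind, in the IAO basis, at B3LYP-D3(BJ)/def2-SVP. In those terms the saddle point has a C7-C5 bond order of 0.26 at the transition state and an N9-C2 bond order of 0.34. The bonds already present in the two partners show a C7-N1 bond order of 1.27, a C5-C2 bond order of 2.47 and an N9-N1 bond order of 2.25. C7-C5 has covered 26% of the way to its product bond order, and N9-C2 has covered 30% of the way to its product bond order. On average the two forming bonds stand at 28% of their change in bond order. The blind forecast that the transition state would be early holds: this is an early transition state.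

What of the shape of the whole path? Along the path the bonds change in one stage, with a synchronicity of 0.91 at the transition state.

Which pair of frontier orbitals stands closer? The gap from the HOMO of partner A to the LUMO of partner B at B3LYP-D3(BJ)/def2-SVP, 4.0 eV, is smaller than the gap from the HOMO of partner B to the LUMO of partner A at B3LYP-D3(BJ)/def2-SVP, 5.3 eV.

That brings us to energies. What follows is electronic energy with zero-point energy at M06-2X/def2-TZVP on geometries from B3LYP-D3(BJ)/def2-SVP in the gas phase, with each barrier counted from the separated molecules, wherever nothing else is named. Bending the diazo chain into its saddle-point geometry takes 19.2 kcal/mol of electronic energy to distort partner A into its transition-state shape at B3LYP-D3(BJ)/def2-SVP in the gas phase. The alkyne asks for 9.8 kcal/mol of electronic energy to distort partner B into its transition-state shape at B3LYP-D3(BJ)/def2-SVP in the gas phase. Against these costs stands an electronic interaction energy of -19.2 kcal/mol between the two distorted partners at the transition state at B3LYP-D3(BJ)/def2-SVP in the gas phase.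

Over the step as a whole, the calculation arrives at a -42.7 kcal/mol reaction energy in electronic energy with zero-point energy between the separate, relaxed molecules of the two sides at M06-2X/def2-TZVP//B3LYP-D3(BJ)/def2-SVP in the gas phase.

Last comes your question about the height of the climb. With the saddle point and the minima on both sides kept as optimised at B3LYP-D3(BJ)/def2-SVP, the barrier in electronic energy with zero-point energy above the separated molecules in the gas phase comes to 10.7 kcal/mol at B3LYP-D3(BJ)/def2-SVP, 14.6 kcal/mol at ωB97M-V/def2-TZVP, 14.4 kcal/mol at ωB97X-D/6-311+G(d,p), 13.8 kcal/mol at ωB97X-D/def2-SVP and 17.2 kcal/mol at M06-2X/def2-TZVP. The blind forecast of 13.0 kcal/mol for the barrier in electronic energy with zero-point energy above the separated molecules at M06-2X/def2-TZVP//B3LYP-D3(BJ)/def2-SVP in the gas phase proved 4.2 kcal/mol too low.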